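Two reactions are drawn here, the trimethylsilyl member, `[Cl:7][C:2][Cl:3].C[Si](C)(C)[C:4]#[CH:1]>>C[Si](C)(C)[C:4]1=[CH:1][C:2]1([Cl:7])[Cl:3]`, and the hydrogen member, `[Cl:7][C:2][Cl:3].[CH:1]#[CH:4]>>[Cl:7][C:2]1([Cl:3])[CH:1]=[CH:4]1`.

The two reactions drawn here belong to one class: read from left to right, each is an addition of a singlet carbene to an alkyne (a cyclopropene forms).

The single change between the two structures is the group on C4 of the alkyne: a trimethylsilyl group, bonded through its silicon atom, in the trimethylsilyl member, and a hydrogen atom in the hydrogen member. C1 carries a hydrogen atom in both. The other partner in both is a carbene, whose carbon C2 carries two chlorine atoms, Cl7 and Cl3, and nothing else. In both reactions two bonds form, C2-C1 and C2-C4, and no bond breaks as drawn. C1-C4, a triple bond in the alkyne, is a double bond in the product. The changed group therefore stands directly on C4, an atom that gains a bond to the carbene carbon. Each product is a three-membered ring. In it, C2 keeps Cl7 and Cl3, and the group on C4 stays in place: trimethylsilyl in the trimethylsilyl member, hydrogen in the hydrogen member.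

Each structure is the one optimised at B3LYP-D3(BJ)/def2-SVP, whatever the level of its energy; either member's barrier starts from the separated molecules; electronic energy and the gas phase apply to every barrier here; two barriers that lie 1.0 kcal/mol or less apart count as too close to call.

At M06-2X/def2-TZVP the barrier is 2.2 kcal/mol for the trimethylsilyl member and 5.2 kcal/mol for the hydrogen member; the gap is 3.0 kcal/mol, and the lower barrier is the trimethylsilyl member's.

The barriers at ωB97M-V/def2-TZVP are 3.8 kcal/mol for the trimethylsilyl member and 6.8 kcal/mol for the hydrogen member: the two lie 3.0 kcal/mol apart, and the trimethylsilyl member has the lower barrier.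

Between M06-2X/def2-TZVP and ωB97M-V/def2-TZVP the two barriers move by +1.6 kcal/mol (the trimethylsilyl member) and +1.6 kcal/mol (the hydrogen member); the gap, the hydrogen member's barrier less the trimethylsilyl member's, stays at +3.0 kcal/mol: unchanged to the tenth.

With 135 pairs of 88 reactions of this class counted, a barrier's move has a median size of 1.8 kcal/mol, a gap's move one of 0.1 kcal/mol, and eight of ten gaps move by no more than 0.2 kcal/mol; 33 of the pairs have a gap that is called at M06-2X/def2-TZVP: at ωB97M-V/def2-TZVP the order is kept in 27 of these, turned round in none and too close to call in 6; this pair is among those counted.

With a further pair of the class in view, the gap at M06-2X/def2-TZVP carries over to ωB97M-V/def2-TZVP as it is, within 0.2 kcal/mol in eight cases of ten; the barriers themselves move at least twice as far: 1.8 kcal/mol in the median against 0.1 kcal/mol; what is counted is what the change of level does to a pair's gap, not the error of either level.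

Worked on this pair: a move of 0.0 kcal/mol, within the allowance of 0.2 kcal/mol; and the order stands: the lower barrier is the trimethylsilyl member's at M06-2X/def2-TZVP and at ωB97M-V/def2-TZVP.

How often such an estimate holds was counted on some computed cases of the class; for further cases it may hold less often.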